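On seeing `C[C:1](O[CH2:7]O)=[C:5](C)[CH3:6]` and the products `C[C:1]1([C:5](C)=[CH2:6])O[CH:7]1O` and `[H][H]`, the forecaster thought of a loss of dihydrogen joined to a ring closure. As drawn, H6 sits on the methyl carbon C6 and H7 on C7, the carbon that carries the hydroxyl group and the ether oxygen. H7-H6 forms, C7-H7 breaks and C6-H6 breaks. C7-C1 forms, so a three-membered ring of C1, the ether oxygen and C7 closes. C1-C5 drops to a single bond, and C6-C5 rises to a double bond.

The forecaster reasoned that two strong bonds from carbon to hydrogen would have to be largely broken before the new bond between the hydrogens could pay anything back. It reasoned that the new carbon-carbon bond would belong to a small ring that is costly to make, and that the alkene of the product would be weaker than the one given up. The methyl groups on C1 and C5 were thought to change nothing in this. The hydroxyl group on C7 was expected to give some push to H7 as it leaves, but the forecaster judged that this carbon would be a poor giver of hydride. From these ingredients the forecaster concluded that the barrier should be very high. For the look of the saddle point, the forecaster pictured a late one. It expected the two hydrogens to stand close to each other already, and it expected both bonds from carbon to hydrogen to be much stretched. The link from C7 to C1 was thought to be only partly made, so that the geometry should look like the products.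

The reacting atoms H6, C6, C5, C1, C7 and H7 form a ring of six atoms at the transition state, and the geometry of that ring comes first. At the reactant end of the path both bonds to hydrogen have ordinary lengths: the optimised minimum has C6-H6 at 1.10 Å at the reactant end of the path and C7-H7 at 1.10 Å. At the saddle point the methyl hydrogen has moved away from its carbon, with C6-H6 at 1.54 Å at the transition state. The forecast of 1.55 Å for C6-H6 was 0.01 Å too long, which counts as a hit. The partner bond on the other side of the ring can be set beside it: C7-H7 at the transition state, 1.56 Å, and C6-H6, 1.54 Å, are about the same. Between the two hydrogens the calculation finds H7-H6 at 0.99 Å at the transition state, to be set against H7-H6 at 0.76 Å at the product end of the path. On this distance, the blind forecast of 0.95 Å for H7-H6 at the transition state was 0.04 Å too short, which counts as a hit. The ring-closing contact is found as C7-C1 at 1.82 Å, and the finished ring has C7-C1 at 1.49 Å at the product end of the path.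

The motion across the saddle point is the next question. The structure has a single imaginary frequency of 1381i cm-1. In that mode H7-H6 makes up 43% of the stretching of the four forming and breaking bonds in the imaginary mode, while C7-H7 makes up 31% of the stretching of the four forming and breaking bonds in the imaginary mode and C6-H6 makes up 25% of the stretching of the four forming and breaking bonds in the imaginary mode. For the carbon-carbon contact, C7-C1 makes up 2% of the stretching of the four forming and breaking bonds in the imaginary mode.

How far has each bond come? To settle the terms, the charges are IAO charges and the bond orders are of Wiberg's kind, in the IAO basis, at B3LYP-D3(BJ)/def2-SVP. For the new bonds, H7-H6 stands at 50% of its change in bond order at the transition state and C7-C1 stands at 46% of its change in bond order. For the bonds being given up, C7-H7 stands at 59% of its change in bond order and C6-H6 stands at 57% of its change in bond order; by the calculation's own test C7-H7 and C6-H6 are about equally far along at the transition state. The carbon skeleton shows a bond order of 1.36 for C1-C5 at the transition state and a bond order of 1.40 for C6-C5. Over the whole ring, on average the four forming and breaking bonds stand at 53% of their change in bond order. As to where the saddle point lies, the blind forecast that the transition state would be late does not hold: the transition state is central.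

There remains the height of the climb. For the energies, what follows is electronic energy at ωB97M-V/def2-TZVP on geometries from B3LYP-D3(BJ)/def2-SVP in the gas phase wherever nothing else is named, with each barrier counted from the minimum at the reactant end of the path. The products come out with a reaction energy of 35.7 kcal/mol in electronic energy between the minima at the two ends of the path at ωB97M-V/def2-TZVP//B3LYP-D3(BJ)/def2-SVP in the gas phase. The geometry level itself gives a 94.1 kcal/mol barrier in electronic energy above the minimum at the reactant end of the path at B3LYP-D3(BJ)/def2-SVP in the gas phase. A second functional on the same structures gives a 98.2 kcal/mol barrier in electronic energy above the minimum at the reactant end of the path at M06-2X/def2-TZVP//B3LYP-D3(BJ)/def2-SVP in the gas phase. The reference value is a 97.9 kcal/mol barrier in electronic energy above the minimum at the reactant end of the path at ωB97M-V/def2-TZVP//B3LYP-D3(BJ)/def2-SVP in the gas phase. The blind forecast of 80.0 kcal/mol for the barrier in electronic energy above the minimum at the reactant end of the path at ωB97M-V/def2-TZVP//B3LYP-D3(BJ)/def2-SVP in the gas phase was 17.9 kcal/mol too low.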